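We begin with what the forecaster could see: the two structures, the bonds that change, the level and the medium. It could see no number of the calculation at all. Let us stand at the board with only what it had, and write the step as drawn: `Fc1ccc([N:8]=[N+:9]=[N-:7])cc1.FC(F)C[C:5]#[CH:6]>>Fc1ccc(-[n:8]2[n:9][n:7][cH:6][c:5]2CC(F)F)cc1`.

As drawn, from left to right, this step is a 1,3-dipolar cycloaddition of an azide to an alkyne.

Partner A is `[N-:7]=[N+:9]=[N:8]c1ccc(F)cc1`, which bears N7, N8 and N9, and partner B is `[CH:6]#[C:5]CC(F)F`, which bears C5 and C6.

Reading the drawing, N8 carries the fluorinated aryl ring and N7 is the terminal nitrogen of the azide. On the other side, C6 is the terminal alkyne carbon and C5 carries the difluoroethyl chain. Two bonds form, N8-C5 and N7-C6. The product has a ring of five atoms, with the aryl ring and the chain on neighbouring ring atoms.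

So let us think along with the forecaster. The forecaster reasoned that the fluorine on the ring and the difluoroethyl chain would hardly shift the barrier. The forecaster assumed that an aryl azide and a simple alkyne should need roughly the same climb whatever such remote groups. It reasoned that joining the two substituted atoms, N8 and C5, should add a small penalty on top. On the lengths, the forecaster expected the two new bonds to differ at the transition state. It mistook N7 for the more nucleophilic end, which in an azide is the substituted nitrogen, here N8, and it reasoned that C6 should be the more open end of the alkyne. N7-C6 should therefore be the shorter bond, and N8-C5 should stay the longer one. The forecaster pictured a central transition state.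

Now we turn to the calculation. The path runs in one stage. We fix one convention: what follows is electronic energy at ωB97M-V/def2-TZVP on geometries from B3LYP-D3(BJ)/def2-SVP in the gas phase, with each barrier counted from the separated molecules, wherever nothing else is named.

How high is the climb? The barrier in electronic energy above the separated molecules in the gas phase, always with the saddle point and the minima on both sides as optimised at B3LYP-D3(BJ)/def2-SVP, comes to 13.6 kcal/mol at B3LYP-D3(BJ)/def2-SVP, 18.2 kcal/mol at B3LYP/6-31G(d), 19.4 kcal/mol at M06-2X/6-311+G(d,p), 16.4 kcal/mol at PBE0-D3(BJ)/def2-TZVP and 19.4 kcal/mol at ωB97M-V/def2-TZVP. The blind forecast of 26.0 kcal/mol for the barrier in electronic energy above the separated molecules at ωB97M-V/def2-TZVP//B3LYP-D3(BJ)/def2-SVP in the gas phase was 6.6 kcal/mol too high.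

The two sides of the arrow stand apart by a -71.6 kcal/mol reaction energy in electronic energy between the separate, relaxed molecules of the two sides at ωB97M-V/def2-TZVP//B3LYP-D3(BJ)/def2-SVP in the gas phase.

What does the climb cost each partner? We take the two apart at the saddle point and look at each alone. The electronic distortion energy of partner B at B3LYP-D3(BJ)/def2-SVP in the gas phase, 8.2 kcal/mol, is smaller than that of partner A, 19.3 kcal/mol. Against those costs stands an electronic interaction energy of -13.9 kcal/mol between the two distorted partners at the transition state at B3LYP-D3(BJ)/def2-SVP in the gas phase.

Next on the board go the frontier orbitals of the two partners. The gap from the HOMO of partner A to the LUMO of partner B at B3LYP-D3(BJ)/def2-SVP, 7.0 eV, is larger than the gap from the HOMO of partner B to the LUMO of partner A at B3LYP-D3(BJ)/def2-SVP, 6.6 eV.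

Now the geometry at the saddle point, and we take the bond on the aryl side. The optimised structure has N8-C5 at 2.24 Å at the transition state. The forecast of 2.30 Å for N8-C5 was 0.06 Å too long, which counts as a hit. For the terminal pair of atoms, the same structure has N7-C6 at 2.10 Å. The forecast of 2.15 Å for N7-C6 was 0.05 Å too long, which counts as a hit. For scale, the closed ring has N8-C5 at 1.37 Å at the product end of the path and N7-C6 at 1.36 Å.

How far have the bonds come? We fix a second convention: the bond orders are of Wiberg's kind, in the IAO basis and the charges are IAO charges, at B3LYP-D3(BJ)/def2-SVP. The new bonds stand at an N8-C5 bond order of 0.25 at the transition state and an N7-C6 bond order of 0.34. Along the azide chain and between the alkyne carbons we find an N8-N9 bond order of 1.41, an N9-N7 bond order of 2.11 and a C5-C6 bond order of 2.53. As for progress, N8-C5 has made 20% of its change in bond order, and N7-C6 has made 25% of its change in bond order. The pair of new bonds shows a synchronicity of 0.90 at the transition state. The two forming bonds have made 22% of their change in bond order on average at the transition state. The blind forecast that the transition state would be central does not hold: this is an early transition state.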